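At the reactant end of the path, before any bond has started to change, there is one molecule, and at the product end there are two. With labels on the reacting atoms, the step as drawn is `COC(=O)O[CH2:7][C:2](=O)[CH:6]=[N+:4]=[N-:1]>>COC(=O)O[CH2:7][CH:6]=[C:2]=O.[N:4]#[N:1]`. As drawn, from left to right, this step is a Wolff rearrangement.

The reactant is a diazo ketone, and it is an open chain with no ring. From one end, a methyl group sits on an oxygen of a carbonate group, and a second oxygen of that carbonate joins the chain to the methylene carbon C7. C7 carries two hydrogens and is bonded to the carbonyl carbon C2. C2 carries the ketone oxygen and stands between C7 and the diazo carbon C6. C6 carries one hydrogen and is bonded to N4, the inner nitrogen of the diazo unit. As drawn, N4 bears the formal positive charge and the outer nitrogen N1 bears the formal negative charge.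

The products are a ketene, `COC(=O)O[CH2:7][CH:6]=[C:2]=O`, and dinitrogen, `[N:4]#[N:1]`. In the ketene, C2 keeps its oxygen and is doubly bonded to C6. C6 keeps its hydrogen and now carries C7 as well. C7 keeps its two hydrogens and the carbonate oxygen. No nitrogen remains on carbon: N4 and N1 leave as one molecule.

Setting the two sides against each other gives the changes in the bonds. One new bond appears: C7-C6 forms. Two bonds are lost: C7-C2 breaks and C6-N4 breaks. Two more bonds change their order: C2-C6 rises to a double bond and N4-N1 rises to a triple bond. C7 thus moves from C2 to the neighbouring carbon C6, and it takes the whole carbonate group with it. C6 is the carbon that gives up its nitrogen, and C2 is the carbon that gives up C7. Every bond inside the carbonate group is drawn alike on both sides, and no bond to hydrogen changes.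

At B3LYP-D3(BJ)/def2-SVP in the gas phase: electronic energies, counted from the minimum at the reactant end of the path; a bond's progress is the share made of its change in Wiberg bond order between the path's two ends. The barrier comes to 44.8 kcal/mol, the reaction energy to -26.8 kcal/mol. The saddle point in numbers: C7-C6 2.21 Å (bond order 0.18), C7-C2 1.63 Å (bond order 0.74) and C6-N4 2.11 Å (bond order 0.26). 40%: so far, on the mean, the three forming and breaking bonds have come at the saddle point; over 90 steps of the class, computed alike, the median is 40%, and the middle eight tenths run from 39% to 41%: this step lies at that median. Cut in two at their median reaction energy, -23.2 kcal/mol, these steps stand so: the more downhill half has its saddle points at a median of 40%, the other half at 40%: within a point of each other: in this class the two halves do not part; this step is of the more downhill half. Three classes computed alike, in the order of their median reaction energies, each with that median and with the median of how far the bonds have come at its saddle points: 145 steps of the kind a 1,3-dipolar cycloaddition of an azide to an alkyne: -66.6 kcal/mol, 22%; this step's own class, 90 steps: -23.2 kcal/mol, 40%; 152 steps of the kind a [1,5]-sigmatropic shift of a silyl group around a cyclopentadiene ring: +1.4 kcal/mol, 51%. In this step's class the bonds have come within one point of the class's median in eight of ten or more of the steps: so much to allow for on a next step of the class. With the geometries unchanged, a better level, ωB97M-V/def2-TZVP, gives this step a barrier of 35.9 kcal/mol and a reaction energy of -38.1 kcal/mol. At ωB97M-V/def2-TZVP the median reaction energy for this step's class would be about -33 kcal/mol in place of -23.2 kcal/mol.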